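`c1cc(-[c:5]2[cH:10]cc[c:8]([O:1][CH2:7][CH:4]=[CH2:11])[cH:2]2)co1`

Start at C8, a carbon of a benzene ring. It carries O1, and O1 carries an allyl chain that runs C7, C4, C11, with a double bond between C4 and C11. Next to C8 stands C2, a ring carbon with one hydrogen. On the other side of C2 stands C5, which bears a furan ring, and the next ring carbon beyond C5 is C10, also with one hydrogen.

What does the step do to these atoms? As drawn, it runs `c1cc(-[c:5]2[cH:10]cc[c:8]([O:1][CH2:7][CH:4]=[CH2:11])[cH:2]2)co1>>C1=C[CH:10]=[C:5](c2ccoc2)[C@@H:2]([CH2:11][CH:4]=[CH2:7])[C:8]1=[O:1]`.

C2-C11 forms and O1-C7 breaks. C8-O1 rises to a double bond, C7-C4 rises to a double bond, and C4-C11 drops to a single bond. In the six-membered carbon ring, C2-C8 and C5-C2 drop to single bonds, and C10-C5 rises to a double bond. C2 ends up holding its hydrogen and the allyl chain, attached through C11, and the furan ring remains on C5.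

As drawn, from left to right, this step is a Claisen-type [3,3]-sigmatropic rearrangement of an allyl vinyl or allyl aryl ether, sulfide or amine.

Where was the saddle point found? It and the minima on both sides were optimised at B3LYP-D3(BJ)/def2-SVP, and each further level is a single point on those geometries. At the saddle point, C2, C8, O1, C7, C4 and C11 make up a ring of six atoms, in the chair shape.

How high is the barrier, and how far does the figure differ from level to level? The setting, unless another is named: electronic energy, B3LYP-D3(BJ)/def2-SVP, the gas phase, with a barrier measured from the reactant at its lowest located minimum.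

Four other levels stand beside this one, so what does each do to the barrier? Among the single points, going from B3LYP-D3(BJ)/def2-SVP to B3LYP/6-31G(d)//B3LYP-D3(BJ)/def2-SVP, in electronic energy in the gas phase, raises the barrier, counted from the reactant at its lowest located minimum, by 2.1 kcal/mol. On those same geometries, going from B3LYP-D3(BJ)/def2-SVP to B3LYP-D3(BJ)/def2-TZVP//B3LYP-D3(BJ)/def2-SVP, in electronic energy in the gas phase, lowers the barrier, counted from the reactant at its lowest located minimum, by 2.0 kcal/mol. For this saddle point, going from B3LYP-D3(BJ)/def2-SVP to M06-2X/def2-TZVP//B3LYP-D3(BJ)/def2-SVP, in electronic energy in the gas phase, raises the barrier, counted from the reactant at its lowest located minimum, by 7.3 kcal/mol. For the same reactant and saddle point, going from B3LYP-D3(BJ)/def2-SVP to ωB97M-V/def2-TZVP//B3LYP-D3(BJ)/def2-SVP, in electronic energy in the gas phase, raises the barrier, counted from the reactant at its lowest located minimum, by 6.1 kcal/mol.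

What, then, are the barriers themselves? The barrier in electronic energy above the reactant at its lowest located minimum in the gas phase, always with the saddle point and the minima on both sides as optimised at B3LYP-D3(BJ)/def2-SVP, comes to 32.5 kcal/mol at B3LYP-D3(BJ)/def2-SVP, 34.6 kcal/mol at B3LYP/6-31G(d), 30.5 kcal/mol at B3LYP-D3(BJ)/def2-TZVP, 39.8 kcal/mol at M06-2X/def2-TZVP and 38.6 kcal/mol at ωB97M-V/def2-TZVP.

One question remains: what separates the reactant from the product, with its ketone at C8 and its hydrogen on C2? The calculation gives an 8.2 kcal/mol reaction energy in electronic energy between the reactant and the product, each at its lowest located minimum at B3LYP-D3(BJ)/def2-SVP in the gas phase. Two of the single points give a 10.0 kcal/mol reaction energy in electronic energy between the reactant and the product, each at its lowest located minimum at B3LYP/6-31G(d)//B3LYP-D3(BJ)/def2-SVP in the gas phase and a 7.1 kcal/mol reaction energy in electronic energy between the reactant and the product, each at its lowest located minimum at B3LYP-D3(BJ)/def2-TZVP//B3LYP-D3(BJ)/def2-SVP in the gas phase. The remaining two give a 10.6 kcal/mol reaction energy in electronic energy between the reactant and the product, each at its lowest located minimum at M06-2X/def2-TZVP//B3LYP-D3(BJ)/def2-SVP in the gas phase and a 7.4 kcal/mol reaction energy in electronic energy between the reactant and the product, each at its lowest located minimum at ωB97M-V/def2-TZVP//B3LYP-D3(BJ)/def2-SVP in the gas phase.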